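`C[S:5]C(F)(F)F.O=[N+]([O-])c1cccc([C:2](=[O:9])[O:4][OH:7])c1`

Take the bonds S5-O7, H7-O9, O7-H7 and O7-O4 in `C[S:5]C(F)(F)F.O=[N+]([O-])c1cccc([C:2](=[O:9])[O:4][OH:7])c1>>C[S@@:5](C(F)(F)F)=[O:7].O=[N+]([O-])c1cccc([C:2]([OH:9])=[O:4])c1`: which have to be made, and which broken? As drawn, from left to right, this step is an oxidation of a sulfide or thiophene at sulfur by a peracid. Two of them have to be made: S5-O7 and H7-O9. The other two have to be broken: O7-H7 and O7-O4.

What do you start from? The sulfide `C[S:5]C(F)(F)F` has a sulfur, S5, with two single bonds to carbon, one to a methyl group and one to a trifluoromethyl group, and no oxygen on it. The peracid `[O:9]=[C:2]([O:4][OH:7])c1cccc([N+](=O)[O-])c1` has a benzene ring carrying a nitro group and, meta to it, the peracid group. Read that group outward from the ring: C2 is bonded to the ring, carries O9 by a double bond and O4 by a single bond; O4 is bonded to O7, and O7 bears H7.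

Which oxygen ends up on sulfur? O7, the outer oxygen of the chain. As drawn it has two bonds, to O4 and to H7, and it gives up both in the same step, taking S5 as its new partner. Where does H7 go? To O9, which stands two bonds from O4 by way of C2. Around C2 the drawing changes as well: O4-C2 rises to a double bond, and C2-O9 drops to a single bond.

What is new on the product side? S5 now bears O7, drawn by a double bond, in `C[S@](=O)C(F)(F)F`, and the peracid group has become a carboxylic acid group in `O=C(O)c1cccc([N+](=O)[O-])c1`.

Counted from the separated molecules: electronic energies, gas phase, geometries from B3LYP-D3(BJ)/def2-SVP throughout. This step's barrier is 13.3 kcal/mol at B3LYP/def2-SVP and 9.9 kcal/mol at B3LYP-D3(BJ)/def2-SVP: it moves by -3.4 kcal/mol. Among the 68 steps of its class computed alike the median move is -3.8 kcal/mol; between -5.6 kcal/mol and -3.2 kcal/mol lie eight of ten: this step lies inside that span. For a next step of this class computed alike: add the class's median to the barrier at B3LYP/def2-SVP and allow for 1.8 kcal/mol: in eight of ten or more of these steps the sum lay that near the barrier at B3LYP-D3(BJ)/def2-SVP. For this step too the sum came within the allowance: 9.5 kcal/mol, 0.4 kcal/mol from its barrier at B3LYP-D3(BJ)/def2-SVP; with nothing added the two barriers lie 3.4 kcal/mol apart; this step is itself among the 68 steps counted.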